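Student: How close can one come to the barrier and the transition-state geometry of this formyl shift from the drawn structures alone?

Let us begin with what the forecaster could see, and what not. It had the labelled reaction, `C[C@@:1](N)([CH:4]=O)[C:7](O)=[O:8]>>C/[C:1](N)=[C:7](/O)[O:8][CH:4]=O`, the list of bonds that change, the level of theory and the medium. It had no energy, no length and no bond order from the calculation.

The drawing itself says this much. In the reactant `C[C@@:1](N)([CH:4]=O)[C:7](=[O:8])O` the carbon C1 carries a methyl group, an amino group, the formyl carbon C4 and the carboxyl carbon C7. O8 is the doubly bonded oxygen on C7. In the product `C/[C:1](N)=[C:7](/O)[O:8][CH:4]=O` the formyl group sits on O8. The bond C1-C4 breaks, and C4-O8 forms. C1-C7 rises to a double bond, and C7-O8 drops to a single bond. The reacting atoms C1, C4, O8 and C7 close a ring of four atoms at the transition state.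

Now the reasoning. The forecaster pictured C4 as partly bonded to C1 and to O8 at once within that small ring. It reasoned that such a ring is geometrically awkward, and that an acyl carbon would prefer to stay planar. The forecaster thought that an acyl carbon can accept attack by a nucleophile, so that the shift should cost less than that of an alkyl group. It also expected the amino group on C1 to help as C1-C4 loosens. Even so, the forecaster mistakenly judged that no lone pair could easily reach the changing bonds, though O8 itself and the adjoining amino and hydroxyl groups carry lone pairs, and on that premise it expected a high barrier. The forecaster assumed that the product would not be more stable than the reactant, and it concluded that the transition state should be central. Both partial bonds to C4 were expected to be long, and the forecaster reasoned that the carbon-oxygen contact should be the shorter one at like bond order.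

Turn to the geometry of the saddle point. It carries a single imaginary frequency of 554i cm-1. The bond that breaks starts as C1-C4 at 1.53 Å at the reactant end of the path, and the optimised saddle point has C1-C4 at 2.14 Å at the transition state. For this distance, the forecast of 2.05 Å for C1-C4 is 0.09 Å shorter than the calculated value and counts as a hit. The new bond appears there as C4-O8 at 1.72 Å, against C4-O8 at 1.36 Å at the product end of the path. The blind forecast of 1.95 Å for C4-O8 at the transition state is 0.23 Å longer than the calculated value.

Next, how far have the bonds changed? One convention is needed: by bond order is meant the Wiberg bond order in the IAO basis, by charge the IAO charge, at B3LYP-D3(BJ)/def2-SVP. The computed structure shows C4-O8 with a bond order of 0.52 at the transition state and C1-C4 with a bond order of 0.34. In terms of progress, C4-O8 has covered 49% of the way to its product bond order, and C1-C4 has covered 65% of the way to its product bond order. Over both, the two forming and breaking bonds have made 57% of their change in bond order on average. The other two ring bonds appear as C1-C7 with a bond order of 1.22 and C7-O8 with a bond order of 1.25. Concerning the course of the path, along the path the bonds change in one stage. On where the saddle point lies, the blind forecast that the transition state would be central holds: the transition state is central.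

Last comes the energy, and a convention goes with it: barriers are counted from the minimum at the reactant end of the path; unless something else is named they are given in electronic energy, in the gas phase, at ωB97M-V/def2-TZVP//B3LYP-D3(BJ)/def2-SVP. Between reactant and product the calculation finds a 20.0 kcal/mol reaction energy in electronic energy between the minima at the two ends of the path at ωB97M-V/def2-TZVP//B3LYP-D3(BJ)/def2-SVP in the gas phase. For the climb itself, on the geometries optimised at B3LYP-D3(BJ)/def2-SVP, the saddle point's and those of the minima on both sides, the barrier in electronic energy above the minimum at the reactant end of the path in the gas phase comes to 58.4 kcal/mol at B3LYP-D3(BJ)/def2-SVP, 59.4 kcal/mol at M06-2X/def2-TZVP and 60.0 kcal/mol at ωB97M-V/def2-TZVP. Set against that last figure, the blind forecast of 40.0 kcal/mol for the barrier in electronic energy above the minimum at the reactant end of the path at ωB97M-V/def2-TZVP//B3LYP-D3(BJ)/def2-SVP in the gas phase lies 20.0 kcal/mol under the calculated value.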